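Start with the drawings. The sulfine `CC(C)/[CH:5]=[S+:8]/[O-:2]` carries an isopropyl group on its carbon, C5, and its oxygen, O2, sits on sulfur, S8. It meets two terminal alkynes. In `[CH:9]#[C:4]C(F)(F)F` the alkyne carbon C4 bears a trifluoromethyl group, and in `[CH:9]#[C:4]c1ncco1` the same carbon bears an oxazol-2-yl group. The other alkyne carbon, C9, carries a hydrogen in both. Two bonds form, C5-C9 and O2-C4, and a five-membered ring closes that holds C5, S8, O2, C4 and C9. The products are `CC(C)[C@@H:5]1[CH:9]=[C:4](C(F)(F)F)[O:2][S:8]1` and `CC(C)[C@@H:5]1[CH:9]=[C:4](c2ncco2)[O:2][S:8]1`. So the one group that changes sits directly on an atom that takes on a new bond, the carbon that O2 must reach.

From these structures, the forecaster reasoned that both groups would lower the acceptor orbital of the alkyne. It thought the trifluoromethyl group would act through its bonds alone and give C4 no conjugation. It reasoned that the oxazol-2-yl ring would be conjugated to the triple bond and would spread out the charge or spin building up at C4 as the alkyne bent. That spreading should reduce the cost of bending the alkyne into shape for the transition state. The forecaster thought that the trifluoromethyl group would stand in the way of the arriving oxygen, and that the flat ring would stand less in the way. The forecaster expected the oxazol-2-yl alkyne to react over the lower barrier, and it guessed a definite gap to the trifluoromethyl member.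

What follows is electronic energy at ωB97M-V/def2-TZVP on geometries from B3LYP-D3(BJ)/def2-SVP in the gas phase wherever nothing else is named, with each barrier counted from the separated molecules. On the direction of the effect, the blind forecast that the oxazol-2-yl member would have the lower barrier does not hold: the barrier in electronic energy above the separated molecules at ωB97M-V/def2-TZVP//B3LYP-D3(BJ)/def2-SVP in the gas phase for the oxazol-2-yl member, 20.8 kcal/mol, is higher than that for the trifluoromethyl member, 19.2 kcal/mol. The blind forecast of 2.0 kcal/mol for the gap by which the oxazol-2-yl member would lie below the other, both barriers taken in electronic energy above the separated molecules at ωB97M-V/def2-TZVP//B3LYP-D3(BJ)/def2-SVP in the gas phase, came out 3.6 kcal/mol too large. Set side by side in the calculation, the barrier in electronic energy above the separated molecules at ωB97M-V/def2-TZVP//B3LYP-D3(BJ)/def2-SVP in the gas phase of the oxazol-2-yl member lies 1.6 kcal/mol above that of the trifluoromethyl member.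

Now to the transition states of the two members. Charges are IAO charges and bond orders are Wiberg bond orders in the IAO basis, at B3LYP-D3(BJ)/def2-SVP. The transition state is early in both members. At the carbon that carries the changed group, where oxygen comes in, the share of its change in bond order that O2-C4 has made at the transition state of the trifluoromethyl member, 25%, is larger than that at the transition state of the oxazol-2-yl member, 16%. At the other end of the alkyne, the share of its change in bond order that C5-C9 has made at the transition state of the trifluoromethyl member, 32%, is smaller than that at the transition state of the oxazol-2-yl member, 42%. C5-C9 is further along than O2-C4 at the transition state of the oxazol-2-yl member. On the carbon bearing the group itself, the charge on C4 at the transition state of the trifluoromethyl member, -0.02 e, is more negative than that at the transition state of the oxazol-2-yl member, 0.01 e. For the two carbons of the other new bond, the two members are about the same in the charge on C5 and the charge on C9, all at the transition state.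

Across the whole step, the reaction energy in electronic energy between the separate, relaxed molecules of the two sides at ωB97M-V/def2-TZVP//B3LYP-D3(BJ)/def2-SVP in the gas phase for the oxazol-2-yl member, -55.7 kcal/mol, is higher than that for the trifluoromethyl member, -57.6 kcal/mol. The barrier in electronic energy above the separated molecules at B3LYP-D3(BJ)/def2-SVP in the gas phase for the trifluoromethyl member, 9.2 kcal/mol, and that for the oxazol-2-yl member, 9.3 kcal/mol, are about the same.

That leaves the oxygen, the atom that arrives at C4. The charge on O2 at the transition state of the trifluoromethyl member, -0.69 e, is more positive than that at the transition state of the oxazol-2-yl member, -0.73 e. Does the charge on O2 at the transition state go along with the barrier in this pair?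

In this pair the lower barrier in electronic energy above the separated molecules at ωB97M-V/def2-TZVP//B3LYP-D3(BJ)/def2-SVP in the gas phase goes with the less negative charge on O2 at the transition state.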